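`CSc1ccc([N:9]=[N+:3]=[N-:2])cc1.O=C[CH:7]=[CH2:8]`

The ring in which the bonds change has five atoms, N9, N3 and N2 of the azide and C7 and C8 of the alkene, and the reaction as drawn shows them: `CSc1ccc([N:9]=[N+:3]=[N-:2])cc1.O=C[CH:7]=[CH2:8]>>CSc1ccc([N:9]2[N:3]=[N:2][CH2:8][C@@H:7]2C=O)cc1`. As drawn, from left to right, this step is a 1,3-dipolar cycloaddition of an azide to an alkene.

N9 carries the benzene ring, C7 carries the aldehyde group, and C8 is the methylene end of the alkene. N9-C7 forms and N2-C8 forms. C7-C8 drops to a single bond, and N9-N3 drops to a single bond.

All of this passes through a saddle point. How high does it stand, and does the answer stay the same when the level of theory changes?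

An energy needs its terms named: unless something else is named, an energy here is an electronic energy at ωB97M-V/def2-TZVP on geometries from B3LYP-D3(BJ)/def2-SVP in the gas phase, and a barrier is counted from the separated molecules. On those terms, the step has a barrier of 17.8 kcal/mol in electronic energy above the separated molecules at ωB97M-V/def2-TZVP//B3LYP-D3(BJ)/def2-SVP in the gas phase.

What do the other levels make of the same structures? On the geometries optimised at B3LYP-D3(BJ)/def2-SVP, the saddle point's and those of the minima on both sides, the barrier in electronic energy above the separated molecules in the gas phase comes to 11.1 kcal/mol at B3LYP-D3(BJ)/def2-SVP, 9.4 kcal/mol at B3LYP-D3(BJ)/6-31G(d), 17.0 kcal/mol at ωB97X-D/6-311+G(d,p), 19.6 kcal/mol at ωB97X-D/def2-TZVP and 17.8 kcal/mol at ωB97M-V/def2-TZVP.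

How far does each one stand from the level that made the geometries? The first comparison keeps the functional and changes the basis set. Going from B3LYP-D3(BJ)/def2-SVP to B3LYP-D3(BJ)/6-31G(d)//B3LYP-D3(BJ)/def2-SVP, in electronic energy in the gas phase, lowers the barrier, counted from the separated molecules, by 1.7 kcal/mol.

The next two comparisons change the functional as well as the basis set. Going from B3LYP-D3(BJ)/def2-SVP to ωB97X-D/6-311+G(d,p)//B3LYP-D3(BJ)/def2-SVP, in electronic energy in the gas phase, raises the barrier, counted from the separated molecules, by 5.9 kcal/mol. Going from B3LYP-D3(BJ)/def2-SVP to ωB97X-D/def2-TZVP//B3LYP-D3(BJ)/def2-SVP, in electronic energy in the gas phase, raises the barrier, counted from the separated molecules, by 8.5 kcal/mol.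

Where does the step lead? The product `CSc1ccc([N:9]2[N:3]=[N:2][CH2:8][C@@H:7]2C=O)cc1` holds a five-membered ring, with N9 bonded to C7 and N2 bonded to C8.

The step shows a -18.2 kcal/mol reaction energy in electronic energy between the minima at the two ends of the path at B3LYP-D3(BJ)/def2-SVP in the gas phase.

The same step has a -23.6 kcal/mol reaction energy in electronic energy between the minima at the two ends of the path at ωB97M-V/def2-TZVP//B3LYP-D3(BJ)/def2-SVP in the gas phase.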